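`CC(C)C/[CH:1]=[CH:3]/[CH2:8][SiH:5](C)C`

One group differs between our two structures, and only one: the group on C1 is isobutyl in one member and chloro in the other. Let us draw the isobutyl member as a reaction, `CC(C)C/[CH:1]=[CH:3]/[CH2:8][SiH:5](C)C>>CC(C)C[C@H:1]([CH:3]=[CH2:8])[SiH:5](C)C`, and beside it the chloro member, `C[SiH:5](C)[CH2:8]/[CH:3]=[CH:1]/Cl>>C[SiH:5](C)[C@H:1](Cl)[CH:3]=[CH2:8]`. Reading both drawings from left to right, we see Si5 leave C8 and end up on C1. Si5-C8 breaks and Si5-C1 forms. Along the carbon chain, C3-C1 drops to a single bond and C8-C3 rises to a double bond.

So where does our change sit? Directly on C1, the atom that takes up the new bond to Si5. C3 stands between C1 and C8, the atom that Si5 departs from. That leaves us a few things to ask. How far does one group on C1 move the barrier? Does the new bond at C1 change its length at the saddle point? Does anything reach across C3 to the bond being broken at C8? And where does the step end in each case?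

Let us fix our terms before any number goes up on the board. The setting, unless another is named: electronic energy, ωB97M-V/def2-TZVP//B3LYP-D3(BJ)/def2-SVP, the gas phase, with a barrier measured from the reactant at its lowest located minimum. The barrier comes first. Across the pair, from the isobutyl member to the chloro member the barrier in electronic energy above the reactant at its lowest located minimum at ωB97M-V/def2-TZVP//B3LYP-D3(BJ)/def2-SVP in the gas phase goes up by 1.5 kcal/mol, from 48.9 kcal/mol to 50.4 kcal/mol.

Now we put the two saddle points next to each other and take the bonds one at a time. One more convention for that: by bond order is meant the Wiberg bond order in the IAO basis, by charge the IAO charge, at B3LYP-D3(BJ)/def2-SVP. We begin at C1, where the group stands, with the bond that forms there. Looking at silicon and its new bond, the two members are about the same in the Si5-C1 distance and the charge on Si5, all at the transition state. Then we walk across C3 to C8 and ask how long the breaking bond has become. Si5-C8 at the transition state of the chloro member, 2.42 Å, is longer than that bond at the transition state of the isobutyl member, 2.35 Å.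

Each member can also be read by itself, its two bonds to Si5 side by side. Si5-C1 at the transition state of the isobutyl member, 2.36 Å, and Si5-C8, 2.35 Å, are about the same, whereas Si5-C1 at the transition state of the chloro member, 2.35 Å, is shorter than Si5-C8, 2.42 Å. How far has each bond come along the path? At the transition state of the isobutyl member, Si5-C8 is further along than Si5-C1, and Si5-C8 is further along than Si5-C1 at the transition state of the chloro member. And the place of the saddle point on the path? The transition state is central in both members.

Charge is the next thing to look at, on the two carbons that pass Si5 between them. We take C1 again, the carbon with the group. The charge on C1 at the transition state of the isobutyl member, -0.27 e, is more positive than that at the transition state of the chloro member, -0.32 e. At the other end, C8 carries a charge of -0.48 e on C8 at the transition state of the isobutyl member against a charge of -0.46 e on C8 at the transition state of the chloro member.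

The end of the step remains to be read: what separates product from reactant in each member? The reaction energy in electronic energy between the reactant and the product, each at its lowest located minimum at ωB97M-V/def2-TZVP//B3LYP-D3(BJ)/def2-SVP in the gas phase for the chloro member, 1.4 kcal/mol, is lower than that for the isobutyl member, 2.6 kcal/mol.

Which distance at the transition state goes with the barrier in this pair? In this pair the lower barrier in electronic energy above the reactant at its lowest located minimum at ωB97M-V/def2-TZVP//B3LYP-D3(BJ)/def2-SVP in the gas phase goes with the shorter Si5-C8 distance at the transition state.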